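`C1COC([C:9]#[N+:2][S-:8])O1.[CH2:4]=[O:7]`

The one position that varies in this series is the group on C9, and four groups are tried there: 1,3-dioxolan-2-yl, methoxymethyl, (methoxycarbonyl)methyl and propyl. Each group sits on a three-atom chain in which C9 is triply bonded to N2 and N2 is bonded to S8, with a formal positive charge on N2 and a formal negative charge on S8. The partner in every case is formaldehyde, `C=O`. For the 1,3-dioxolan-2-yl member the reaction as drawn is `C1COC([C:9]#[N+:2][S-:8])O1.[CH2:4]=[O:7]>>C1COC([C:9]2=[N:2][S:8][CH2:4][O:7]2)O1`.

Two bonds form, C9-O7 and S8-C4: the oxygen of formaldehyde attaches to the carbon end of the chain, and the carbon of formaldehyde attaches to the sulfur end. C9-N2 is drawn triple on the left and double on the right, and O7-C4 drops to a single bond. The formal charges on N2 and S8 are gone from the drawn product. Each product carries a new five-membered ring made of two carbons, one nitrogen, one sulfur and one oxygen, as in `C1COC(C2=NSCO2)O1`.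

What differs lies outside that ring. The reactants `[S-:8][N+:2]#[C:9]C1OCCO1`, `COC[C:9]#[N+:2][S-:8]`, `COC(=O)C[C:9]#[N+:2][S-:8]` and `CCC[C:9]#[N+:2][S-:8]` share the chain and differ in the group on C9. In the products, the atom of the group that is attached to the ring stands one bond from C9, two bonds from N2 and from O7, and three bonds from S8 and C4. In the 1,3-dioxolan-2-yl member, that atom is a ring carbon bearing two oxygens. The 1,3-dioxolan-2-yl group is itself a five-membered ring, whose two oxygens are joined by a two-carbon bridge. In the other three members, the attached atom is a methylene carbon. Next to that methylene stands a methoxy oxygen in the methoxymethyl member, the carbonyl carbon of the ester group in the (methoxycarbonyl)methyl member, and another carbon of the chain in the propyl member.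

The oxygens on the attached atom divide the series into two pairs. The 1,3-dioxolan-2-yl and methoxymethyl groups have oxygen on that atom, two and one respectively; the (methoxycarbonyl)methyl and propyl groups have none there. How high is the barrier for each group, and which other quantity changes from member to member along with it?

Energies are given in electronic energy at ωB97M-V/def2-TZVP//B3LYP-D3(BJ)/def2-SVP in the gas phase and a barrier is counted from the separated molecules, unless something else is named. Within the pair with oxygen on the attached atom, the barrier in electronic energy above the separated molecules at ωB97M-V/def2-TZVP//B3LYP-D3(BJ)/def2-SVP in the gas phase for the methoxymethyl member, 0.2 kcal/mol, is higher than that for the 1,3-dioxolan-2-yl member, -0.9 kcal/mol. Within the other pair, the barrier in electronic energy above the separated molecules at ωB97M-V/def2-TZVP//B3LYP-D3(BJ)/def2-SVP in the gas phase for the (methoxycarbonyl)methyl member, 0.0 kcal/mol, and that for the propyl member, -0.3 kcal/mol, are about the same. The four values cover a range of 1.1 kcal/mol between the lowest and the highest value of the barrier in electronic energy above the separated molecules at ωB97M-V/def2-TZVP//B3LYP-D3(BJ)/def2-SVP in the gas phase in the series.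

Does the energy of the whole reaction change with the group as well? In rising order of the reaction energy in electronic energy between the separate, relaxed molecules of the two sides at ωB97M-V/def2-TZVP//B3LYP-D3(BJ)/def2-SVP in the gas phase: the 1,3-dioxolan-2-yl member, -47.4 kcal/mol, and the (methoxycarbonyl)methyl member, -47.0 kcal/mol, about the same; the methoxymethyl member, -45.8 kcal/mol; the propyl member, -44.3 kcal/mol.

The transition state comes next. Bond orders are Wiberg bond orders in the IAO basis and charges are IAO charges, at B3LYP-D3(BJ)/def2-SVP. How far have the two new bonds come at that point? The transition state is early in all four members. For the pair with oxygen on the attached atom, the two forming bonds have made 32% of their change in bond order on average at the transition state of the 1,3-dioxolan-2-yl member, and the two forming bonds have made 33% of their change in bond order on average at the transition state of the methoxymethyl member. For the remaining pair, the two forming bonds have made 33% of their change in bond order on average at the transition state of the (methoxycarbonyl)methyl member, and the two forming bonds have made 33% of their change in bond order on average at the transition state of the propyl member.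

How evenly do the two bonds change? The first pair has a synchronicity of 0.80 at the transition state of the 1,3-dioxolan-2-yl member and a synchronicity of 0.80 at the transition state of the methoxymethyl member. The second pair has a synchronicity of 0.79 at the transition state of the (methoxycarbonyl)methyl member and a synchronicity of 0.79 at the transition state of the propyl member.

One of the new bonds can also be followed by its distance. The optimised structures of the first pair have an S8-C4 distance of 2.49 Å at the transition state of the 1,3-dioxolan-2-yl member and an S8-C4 distance of 2.49 Å at the transition state of the methoxymethyl member. Those of the second pair have an S8-C4 distance of 2.52 Å at the transition state of the (methoxycarbonyl)methyl member and an S8-C4 distance of 2.48 Å at the transition state of the propyl member.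

What of the charge on the atom that carries the varied group? The first pair has a charge of 0.20 e on C9 at the transition state of the 1,3-dioxolan-2-yl member and a charge of 0.22 e on C9 at the transition state of the methoxymethyl member. The second pair has a charge of 0.25 e on C9 at the transition state of the (methoxycarbonyl)methyl member and a charge of 0.25 e on C9 at the transition state of the propyl member.

At the other end of the chain, the first pair has a charge of 0.03 e on S8 at the transition state of the 1,3-dioxolan-2-yl member and a charge of 0.03 e on S8 at the transition state of the methoxymethyl member. The second pair has a charge of 0.01 e on S8 at the transition state of the (methoxycarbonyl)methyl member and a charge of 0.00 e on S8 at the transition state of the propyl member.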